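How high is the barrier of the step `CC[N+:8](=[CH2:2])[C-:6](C#N)[C:5](CC#N)=[O:3]>>CC[N:8]1[CH2:2][O:3][C:5](CC#N)=[C:6]1C#N`? As drawn, from left to right, this step is a ring closure of an acyl azomethine ylide to a 4-oxazoline. The reactant is an open chain. N8 carries a positive formal charge, an ethyl group and a double bond to the methylene carbon C2, while C6, with a negative formal charge, bears a cyano group and links N8 to the acyl carbon C5. C5 holds the carbonyl oxygen O3 and a cyanomethyl group. Only one new bond has to form, C2-O3, and it closes a five-membered ring of N8, C2, O3, C5 and C6. No bond breaks outright. The remaining changes lie in the bonds of the chain: N8-C2 drops to a single bond, C5-O3 drops to a single bond, and C6-C5 rises to a double bond. The drawn product carries no formal charges.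

Three questions arise from the drawing. How far has the new bond come at the saddle point? Have the other three bonds moved with it? And what happens to the charges on the two atoms that meet? Here, by bond order is meant the Wiberg bond order in the IAO basis, by charge the IAO charge, at B3LYP-D3(BJ)/def2-SVP. Across the closing gap the calculation places C2-O3 at 1.96 Å at the transition state, and the ring of the product has C2-O3 at 1.46 Å at the product end of the path. The saddle point has C2-O3 with a bond order of 0.42 at the transition state, and C2-O3 has covered 40% of the way to its product bond order. The other three bonds stand at C6-C5 with a bond order of 1.40, N8-C2 with a bond order of 1.42 and C5-O3 with a bond order of 1.41. The two atoms that meet begin as C2 with a charge of -0.18 e at the reactant end of the path and O3 with a charge of -0.46 e. The saddle point has C2 with a charge of -0.01 e at the transition state and O3 with a charge of -0.42 e.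

Where does this structure lie between reactant and product? The saddle point is central, and the path has a single stage. The height of the climb is the question still open. What follows is free energy (low modes after Grimme, 1 M) at ωB97M-V/def2-TZVP on geometries from B3LYP-D3(BJ)/def2-SVP in the gas phase, with each barrier counted from the reactant at its lowest located minimum, wherever nothing else is named. For the closure, the calculation gives a barrier that comes to 8.5 kcal/mol above the reactant at its lowest located minimum, in free energy (low modes after Grimme, 1 M) at ωB97M-V/def2-TZVP//B3LYP-D3(BJ)/def2-SVP in the gas phase. Beyond the saddle point the path ends in the ring, with a reaction energy of -4.7 kcal/mol between the reactant and the product, each at its lowest located minimum, in free energy (low modes after Grimme, 1 M) at ωB97M-V/def2-TZVP//B3LYP-D3(BJ)/def2-SVP in the gas phase.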